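Two rings are drawn, `[CH:4]1=[CH:9][CH2:5][S:7][CH:8]=[CH:1]1` and `CC(C)O[C:4]1=[CH:9][CH2:5][S:7][CH:8]=[CH:1]1`, each with S7 between the methylene carbon C5 and the vinylic carbon C8. They differ at C4 alone, which bears hydrogen in one member and an isopropoxy group in the other. C4 is joined to C9 and C1, and C9 is joined to C5. The group stands two bonds from C5, the carbon end of the bond that breaks, and its oxygen is attached directly to C4.

The opening of the hydrogen member is drawn as `[CH:4]1=[CH:9][CH2:5][S:7][CH:8]=[CH:1]1>>[CH:4](/[CH:9]=[CH2:5])=[CH:1]/[CH:8]=[S:7]`. S7-C5 breaks. C5-C9 rises to a double bond, C4-C1 rises to a double bond and S7-C8 rises to a double bond, while C9-C4 drops to a single bond and C1-C8 drops to a single bond. The isopropoxy member makes the same changes as drawn.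

The forecaster pictured C5, C9 and C4 as an electron-poor fragment at the transition state, with C4 at one terminus. It reasoned that the oxygen lone pair of the isopropoxy group should stabilize positive character on C4. The forecaster thought that the group would gain only a limited amount there, since it would already be conjugated with the ring diene in the reactant. The forecaster argued that the group would sit cross-conjugated on an internal carbon of the product triene, and it expected little extra pull from there. The forecaster concluded that the isopropoxy member would open more easily than the hydrogen member, and it judged that the gap would be limited.

Unless the sentence names something else, read every energy as electronic energy at ωB97M-V/def2-TZVP on geometries from B3LYP-D3(BJ)/def2-SVP in the gas phase and every barrier as measured from the reactant at its lowest located minimum. The blind forecast that the isopropoxy member would have the lower barrier holds: the barrier in electronic energy above the reactant at its lowest located minimum at ωB97M-V/def2-TZVP//B3LYP-D3(BJ)/def2-SVP in the gas phase for the hydrogen member, 31.9 kcal/mol, is higher than that for the isopropoxy member, 27.5 kcal/mol. On the size of the gap, the blind forecast of 2.0 kcal/mol for the gap by which the isopropoxy member would lie below the other, both barriers taken in electronic energy above the reactant at its lowest located minimum at ωB97M-V/def2-TZVP//B3LYP-D3(BJ)/def2-SVP in the gas phase, came out 2.4 kcal/mol too small. For the exchange on C4, the barrier in electronic energy above the reactant at its lowest located minimum at ωB97M-V/def2-TZVP//B3LYP-D3(BJ)/def2-SVP in the gas phase of the isopropoxy member lies 4.4 kcal/mol below that of the hydrogen member. From the optimisation's own energies, the barrier in electronic energy above the reactant at its lowest located minimum at B3LYP-D3(BJ)/def2-SVP in the gas phase for the isopropoxy member, 19.4 kcal/mol, is lower than that for the hydrogen member, 24.1 kcal/mol.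

Both rings open to chains that end in a carbon-sulfur double bond, `C=C/C=C\C=S` and `C=C/C(=C\C=S)OC(C)C`. For the end of the step, the reaction energy in electronic energy between the reactant and the product, each at its lowest located minimum at ωB97M-V/def2-TZVP//B3LYP-D3(BJ)/def2-SVP in the gas phase for the isopropoxy member, 14.7 kcal/mol, is lower than that for the hydrogen member, 18.2 kcal/mol.

The saddle points come next. The charges are IAO charges and the bond orders are of Wiberg's kind, in the IAO basis, at B3LYP-D3(BJ)/def2-SVP. The transition state is late in both members. The bond that breaks is S7-C5, with C5 at one end and S7 at the other. For that bond and its carbon end, the two members are about the same in the share of its change in bond order that S7-C5 has made and the charge on C5, all at the transition state. The sulfur end remains. The charge on S7 at the transition state of the isopropoxy member, -0.08 e, is more negative than that at the transition state of the hydrogen member, -0.02 e.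

Does the charge on S7 at the transition state go along with the barrier here?

In this pair the lower barrier in electronic energy above the reactant at its lowest located minimum at ωB97M-V/def2-TZVP//B3LYP-D3(BJ)/def2-SVP in the gas phase goes with the more negative charge on S7 at the transition state.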